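Let me read the drawing before anything else. The step is `COC(=O)Oc1cccc([C:1]#[N+:3][S-:4])c1.[CH:7]#[CH:9]>>COC(=O)Oc1cccc(-[c:1]2[n:3][s:4][cH:9][cH:7]2)c1`. C1 carries an aryl ring. That ring also bears a carbonate group, meta to the position that holds C1, and the carbonate ends in a methyl group. C1 is triply bonded to N3. N3 bears the formal plus charge. S4 sits on N3 and bears the formal minus charge. So the reacting end of this molecule is a chain of three atoms, C1, N3 and S4, with the aryl ring on C1 and nothing further on S4. The partner is `[CH:7]#[CH:9]`. C7 and C9 are triply bonded, and each carries one hydrogen. There is no other group next to either carbon. C7 and C9 are drawn alike, so neither end of the partner stands apart.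

As drawn, from left to right, this step is a 1,3-dipolar cycloaddition of a nitrile sulfide to an alkyne.

I go through the bonds. Two bonds form: C1-C7 and S4-C9. C7 ends up joined to C1, and C9 ends up joined to S4, so a ring closes. The product as drawn, `COC(=O)Oc1cccc(-[c:1]2[cH:7][cH:9][s:4][n:3]2)c1`, has a five-membered ring. The aryl ring stays attached at C1, and the hydrogens stay on C7 and C9. The two triple bonds, C1-N3 and C7-C9, both end as ring bonds in the product. No bond breaks as drawn. The carbonate group is drawn alike on both sides.

Now I want numbers. Barriers are counted from the complex of the two partners; unless something else is named they are given in electronic energy, in the gas phase, at B3LYP-D3(BJ)/def2-SVP. The bond orders are of Wiberg's kind, in the IAO basis. The atoms to watch are C1 and C7, then S4 and C9. 1% into the stretch of the path in which the bonds change, the electronic energy at B3LYP-D3(BJ)/def2-SVP in the gas phase stands at 10.1 kcal/mol above the complex of the two partners; C1-C7 is 2.60 Å long (bond order 0.06), S4-C9 is 2.96 Å long (0.08).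

Where does the transition state lie? The transition state lies at 23% of the stretch of the path in which the bonds change. Judged by how far the bond changes have come, the transition state is early.

How high does it stand? The calculation finds a barrier in electronic energy above the complex of the two partners at B3LYP-D3(BJ)/def2-SVP in the gas phase that comes to 14.0 kcal/mol. Beside it stands a barrier in electronic energy above the complex of the two partners at ωB97M-V/def2-TZVP//B3LYP-D3(BJ)/def2-SVP in the gas phase that comes to 16.1 kcal/mol. The path has a single stage.

What are the lengths of C1-C7 and S4-C9 at the close of the stretch of bond change? 100% into the stretch of the path in which the bonds change, the electronic energy at B3LYP-D3(BJ)/def2-SVP in the gas phase stands at 68.1 kcal/mol below the complex of the two partners; C1-C7 is 1.46 Å long (bond order 1.19), S4-C9 is 1.86 Å long (1.13). At 100% of that stretch the path is not yet at its end: the energy there lies 6.5 kcal/mol above the minimum at the product end of the path. The calculation gives a reaction energy of -74.6 kcal/mol in electronic energy between the minima at the two ends of the path at B3LYP-D3(BJ)/def2-SVP in the gas phase.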